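In `C[C:9](CC#N)=[CH2:1].Clc1ccc([C:3](=[O:8])[O:5][OH:7])cc1>>C[C@@:9]1(CC#N)[CH2:1][O:7]1.Clc1ccc([C:3]([OH:8])=[O:5])cc1`, the bonds to make are C1-O7, C9-O7 and H7-O8, and the bonds to break are O7-H7 and O7-O5. As drawn, from left to right, this step is an epoxidation of an alkene by a peracid (the Prilezhaev reaction).

Notes on the left side, the alkene: C1 is a methylene end, double-bonded to C9. C9 also carries a methyl group and a methylene bearing the cyano group. The two alkene carbons differ: C1 has two hydrogens, C9 has none, and C9 has three carbon neighbours against one at C1.

Left side, the peracid: a benzene ring with chlorine para to the ring carbon that bears C3. C3 is double-bonded to O8 and single-bonded to O5, O5 is bonded to O7, and O7 carries H7. That makes three oxygens in this molecule.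

Right side, the epoxide: a three-membered ring of two carbons and one oxygen. Its oxygen is O7, which passes from O5 to the two alkene carbons and bridges C1 and C9, and C1-C9 drops to a single bond. C9 now bears four different groups, namely the methyl group, the cyano-bearing methylene, C1 and O7, and the drawing gives it one definite configuration.

Right side, the other product: para-chlorobenzoic acid, with two oxygens on C3. H7 passes from O7 to O8, and O8 is now the hydroxyl oxygen. C3-O8 drops to a single bond. O5-C3 rises to a double bond, and O5 is now the carbonyl oxygen. All four molecules are drawn without formal charges.

Electronic energies in the gas phase are used throughout; each reaction energy is taken between the separate, relaxed molecules of the two sides; one set of geometries, optimised at B3LYP-D3(BJ)/def2-SVP, serves both levels. The reaction energy of this step is -50.2 kcal/mol at B3LYP-D3(BJ)/def2-SVP, -47.3 kcal/mol at B3LYP-D3(BJ)/def2-TZVP, a shift of +2.9 kcal/mol. Within the class, over 503 counted steps, the same change of level shifts the reaction energy by +2.8 kcal/mol in the median, by +2.3 kcal/mol to +3.4 kcal/mol in eight of ten; among those counted, this step lies inside that span. For a further step of this class, its reaction energy at B3LYP-D3(BJ)/def2-SVP plus 2.8 kcal/mol stands for the one at B3LYP-D3(BJ)/def2-TZVP; the margin is 0.6 kcal/mol, that span's farthest reach from its median; the margin is on the shift between the two levels alone, not on how accurate either level is. For this step the rule yields -50.2 kcal/mol plus 2.8 kcal/mol, that is -47.4 kcal/mol; at B3LYP-D3(BJ)/def2-TZVP the calculation gives -47.3 kcal/mol; 0.1 kcal/mol apart, inside the margin.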